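The bonds to account for in `FC(F)(F)[C:4]1=[C:1](C(F)(F)F)[C@@:3]2(c3ccncc3)O[C@@H:8]1[CH:6]=[CH:2]2>>FC(F)(F)[C:4]#[C:1]C(F)(F)F.c1cc(-[c:3]2o[cH:8][cH:6][cH:2]2)ccn1` are C3-C1 and C8-C4: both break, and no pair of separate atoms ends up newly joined. The step drawn here, read from left to right, is a retro-Diels-Alder loss of an alkyne from a 7-oxanorbornadiene to a furan.

Reactant side: one bicyclic molecule, with C3 and C8 as its bridgeheads. Three bridges span them: a single oxygen atom, the alkene C2-C6, and the alkene C4-C1. C1 and C4 each carry a trifluoromethyl group, so the two ends of that alkene look alike as drawn. The bridgeheads do not look alike. C3 carries a pyridine ring, attached through the ring carbon opposite the nitrogen, and C8 carries a hydrogen. Note for later: C3-C1 runs from the substituted bridgehead, C8-C4 from the one with hydrogen. Both bridgeheads are stereocentres in the drawing, and neither product has a stereocentre.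

Product side: two molecules. One is the alkyne built from C1 and C4, with a trifluoromethyl group at each end; here C4-C1 rises to a triple bond. The other is a furan, the five-membered ring of the oxygen, C3, C2, C6 and C8, with the pyridine ring on C3 and one hydrogen on each of C2, C6 and C8. In that ring C3-C2 rises to a double bond, C6-C8 rises to a double bond, and C2-C6 drops to a single bond.

A single level serves throughout, B3LYP-D3(BJ)/def2-SVP in the gas phase, for geometries and harmonic frequencies too; in this class one molecule becomes two; the two reaction energies told here are taken between the separate, relaxed molecules of the two sides, as the product side's energy less the reactant side's. This step has an electronic reaction energy of 19.3 kcal/mol; with zero-point energy it stands at 16.9 kcal/mol: a correction of -2.4 kcal/mol. Every vibration keeps some energy even at absolute zero, its zero-point energy; one molecule ends as two, so some vibrations have turned into free motion, and the product side holds less zero-point energy. Class aside, over 8,144 computed steps in which one molecule becomes two, none larger than 24 non-hydrogen atoms, -3.8 kcal/mol is the median correction, and from -5.0 kcal/mol to -2.4 kcal/mol lie four in five; for a step whose class is not counted, that gives: electronic reaction energy less 3.8 kcal/mol, margin 1.4 kcal/mol. -3.8 kcal/mol is the median correction of 242 counted steps of this one class; four in five of them lie from -4.4 kcal/mol to -3.0 kcal/mol; this step's own correction lies over that range. The reaction energy with zero-point energy of a further step of this class is estimated by its electronic reaction energy less 3.8 kcal/mol, the margin being 0.8 kcal/mol (how far that range reaches from its median); both margins are on the correction between the two kinds of energy, neither on the level's own error. On this step, by the count of molecules alone, 19.3 kcal/mol less 3.8 kcal/mol gives 15.5 kcal/mol, 1.4 kcal/mol from the computed 16.9 kcal/mol: inside the count's margin of 1.4 kcal/mol. The class's rule on this step: 19.3 kcal/mol less 3.8 kcal/mol gives 15.5 kcal/mol, 1.4 kcal/mol from the computed 16.9 kcal/mol, outside the class's margin of 0.8 kcal/mol; the two estimates are equally close.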